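Start with the bonds to be made and broken, named by their labels, and read them off this drawing: `CC(=O)[N-:6][N+:5](C)=[CH2:8].CS(=O)(=O)/[CH:3]=[CH:1]/C>>CC(=O)[N:6]1[N:5](C)[CH2:8][C@H:1](C)[C@H:3]1S(C)(=O)=O`. The step drawn here, read from left to right, is a 1,3-dipolar cycloaddition of an azomethine imine to an alkene. What do you have on the left? One molecule is the azomethine imine, a chain of C8, N5 and N6 with a double bond between C8 and N5. You see a methylene end at C8, a methyl group and the positive formal charge on N5, and an acetyl group and the negative formal charge on N6. The other molecule is an alkene, drawn trans, with C1 and C3 as its two doubly bonded carbons. C1 carries a methyl group and one hydrogen; C3 carries a methylsulfonyl group and one hydrogen. Which bonds are new on the right? C8-C1 forms, and N6-C3 forms. And which are gone? No pair of atoms parts altogether. C8-N5 drops to a single bond, and C1-C3 drops to a single bond. What do you find as the product? One molecule, with a five-membered ring that holds two neighbouring nitrogens. Walk round it once: N6, N5, C8, C1, C3, and back to N6. Neither nitrogen carries a formal charge in this drawing, and C1 and C3 are stereocentres, each with its configuration as drawn. Reaction energies are differences between the separate, relaxed molecules of the two sides; the comparison is of electronic energies in the gas phase; one set of geometries, optimised at B3LYP-D3(BJ)/def2-SVP, serves both levels. This step's reaction energy reads -44.6 kcal/mol at B3LYP/def2-SVP and -56.8 kcal/mol at B3LYP-D3(BJ)/def2-SVP, a shift of -12.2 kcal/mol. Among the 238 steps counted for this class, the shift has its median at -8.8 kcal/mol; -10.7 kcal/mol to -7.3 kcal/mol holds eight of ten; among those counted, this step lies under that span. For a further step in this class, take 8.8 kcal/mol off the value at B3LYP/def2-SVP, and the result estimates that step's reaction energy at B3LYP-D3(BJ)/def2-SVP, give or take 1.9 kcal/mol, that span's farthest reach from its median; it is the shift's spread that the margin measures: how near either level comes to the true value is another matter. Applied to this step, the rule turns -44.6 kcal/mol into -53.4 kcal/mol (less 8.8 kcal/mol); the value computed at B3LYP-D3(BJ)/def2-SVP is -56.8 kcal/mol, a gap of 3.4 kcal/mol, outside the margin.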